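`[CH2:7]=[N+:3]=[N-:1].COC[C:5](C)=[CH2:2]`

Five atoms make up the ring in which the bonds change: C7, N3, N1, C2 and C5, in that sequence around the ring. Three of them come from one molecule and two from the other.

The three-atom unit is diazomethane, `[CH2:7]=[N+:3]=[N-:1]`. Its chain runs C7, N3, N1. C7 carries two hydrogens and nothing else, N3 carries the formal plus charge, and N1, at the end of the chain, carries the formal minus charge.

The two-atom unit is the carbon-carbon double bond of the alkene `COC[C:5](C)=[CH2:2]`. C2 is a bare methylene end with two hydrogens. C5 is the substituted end and has no hydrogen. It carries two groups, a methyl group and a methoxymethyl group, and one methylene carbon separates the ether oxygen of that group from C5.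

Now the changes. C7-C5 forms, joining the diazo carbon to the substituted alkene carbon, and N1-C2 forms, joining the terminal nitrogen to the methylene end. C7-N3 drops to a single bond, and C5-C2 drops to a single bond. The link between N3 and N1 is drawn double in diazomethane and double in the product. Nothing leaves and no hydrogen moves: every atom of both reactants ends up in one molecule, and the drawn formal charges are gone.

That molecule is the pyrazoline `COC[C@:5]1(C)[CH2:7][N:3]=[N:1][CH2:2]1`, a five-membered ring. Read around it: C5, then C7, N3, N1, C2, and back to C5. The methyl group and the methoxymethyl group both stay on C5, which is now a ring carbon with four carbon neighbours. C7 and C2 are now ring methylene carbons, each standing between C5 and one of the two nitrogens.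

This reaction's class has a card, which rests on 55 reactions of our own computing; each is, as drawn, a 1,3-dipolar cycloaddition of a diazo compound to an alkene, and has a path that joins its two ends; all of them are computed here along the path that bonds the substituted carbon of the alkene to the carbon end of the dipole, pair a diazo compound with a 1,1-disubstituted alkene, and vary in the group on the diazo carbon and in the second group on the carbon that bears a methyl group. Energies are electronic energies at ωB97M-V/def2-TZVP//B3LYP-D3(BJ)/def2-SVP in the gas phase; a barrier counts from the separated molecules. The card's barriers have a median of 18.8 kcal/mol; eight of ten lie between 13.5 kcal/mol and 24.3 kcal/mol. How far such an estimate carries, the members show: left out in turn and given the median of the others, they are missed by 3.3 kcal/mol on the mean; for 47% of them the estimate lies within two kcal/mol. Made without this reaction, the estimate is 18.8 kcal/mol. Calculated, the barrier is 18.8 kcal/mol. This barrier lies inside the span in which eight of ten of the card's barriers lie. The estimate came out exactly right, to the tenth; the card's mean error is 3.3 kcal/mol. At the saddle point, C7-C5 measures 2.23 Å to 2.31 Å in eight of ten of the card's reactions, 2.27 Å by the card's estimate and 2.23 Å in the calculation; N1-C2 measures 2.04 Å to 2.27 Å in eight of ten of the card's reactions, 2.12 Å by the card's estimate and 2.28 Å in the calculation. By how far its bonds have changed, this is an early transition state.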